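`C[CH2:4][OH:3].C[C:5](CC1CCC1)=[O:8]`

Question: how high is the barrier of the step below, and which numbers can stand for it?

C4 bears a methyl group, the oxygen O3 and the hydrogen H4, and H3 is bonded to O3. C5 bears a methyl group, a cyclobutylmethyl group and the carbonyl oxygen O8. The reaction as drawn is `C[CH2:4][OH:3].C[C:5](CC1CCC1)=[O:8]>>C[CH:4]=[O:3].C[C@H:5](CC1CCC1)[OH:8]`. As drawn, from left to right, this step is an uncatalysed transfer of two hydrogens from an alcohol to a carbonyl group. H4 goes from C4 to C5, and H3 goes from O3 to O8. So H4-C4 and O3-H3 break, while H4-C5 and H3-O8 form. C4-O3 rises to a double bond, and C5-O8 drops to a single bond.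

From these structures the forecaster reasoned that no metal, acid or base was present to activate either partner. It reasoned that the hydride would have to leave a neutral carbon and arrive at a mildly electrophilic ketone carbon. The forecaster thought that both hydrogens would have to be in transit at once, with hardly any charge stabilization. It guessed the height of the barrier from these points. For the reaction energy the forecaster reasoned that alkyl groups would stabilize a carbonyl more than an alcohol carbon. It expected a ketone to gain more from two alkyl groups than an aldehyde from one. The forecaster thought that the two alcohols would differ less. It concluded that turning the ketone into an alcohol and the alcohol into an aldehyde would be uphill.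

The answer needs a convention: the level is ωB97M-V/def2-TZVP//B3LYP-D3(BJ)/def2-SVP in the gas phase, the energies are given in electronic energy and a barrier is counted from the separated molecules, unless something else is named. The calculation gives a 30.8 kcal/mol barrier at ωB97M-V/def2-TZVP//B3LYP-D3(BJ)/def2-SVP in the gas phase, in electronic energy, above the separated molecules. The blind forecast of 42.0 kcal/mol for the barrier in electronic energy above the separated molecules at ωB97M-V/def2-TZVP//B3LYP-D3(BJ)/def2-SVP in the gas phase proved 11.2 kcal/mol too high.

The same saddle point carries other numbers, beginning with the kind of energy. Zero-point energy enters with a 28.2 kcal/mol barrier at ωB97M-V/def2-TZVP//B3LYP-D3(BJ)/def2-SVP in the gas phase, in electronic energy with zero-point energy, above the separated molecules. The enthalpy of activation is the enthalpy difference between the saddle point and the starting molecules, which includes the zero-point, thermal and pressure-volume terms beside the electronic energy. Next in the series comes a 27.3 kcal/mol barrier at ωB97M-V/def2-TZVP//B3LYP-D3(BJ)/def2-SVP in the gas phase, in enthalpy, above the separated molecules. Free energy enters with a 40.5 kcal/mol barrier at ωB97M-V/def2-TZVP//B3LYP-D3(BJ)/def2-SVP in the gas phase, in free energy (harmonic, 1 atm), above the separated molecules. The low modes enter with a 41.2 kcal/mol barrier at ωB97M-V/def2-TZVP//B3LYP-D3(BJ)/def2-SVP in the gas phase, in free energy (low modes after Grimme, 1 atm), above the separated molecules. The standard state completes the series with a 38.6 kcal/mol barrier at ωB97M-V/def2-TZVP//B3LYP-D3(BJ)/def2-SVP in the gas phase, in free energy (harmonic, 1 M), above the separated molecules and a 39.3 kcal/mol barrier at ωB97M-V/def2-TZVP//B3LYP-D3(BJ)/def2-SVP in the gas phase, in free energy (low modes after Grimme, 1 M), above the separated molecules.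

Now the level of theory. One set of structures, the saddle point and the minima on both sides as optimised at B3LYP-D3(BJ)/def2-SVP, gives a barrier in electronic energy above the separated molecules in the gas phase of 22.2 kcal/mol at B3LYP-D3(BJ)/def2-SVP, 29.7 kcal/mol at M06-2X/6-311+G(d,p), 29.6 kcal/mol at ωB97X-D/6-311+G(d,p), 29.6 kcal/mol at ωB97X-D/def2-TZVP and 30.8 kcal/mol at ωB97M-V/def2-TZVP. Taken one at a time, in electronic energy in the gas phase, the change from B3LYP-D3(BJ)/def2-SVP to M06-2X/6-311+G(d,p)//B3LYP-D3(BJ)/def2-SVP raises the barrier, counted from the separated molecules, by 7.5 kcal/mol. Further, in electronic energy in the gas phase, the change from B3LYP-D3(BJ)/def2-SVP to ωB97X-D/6-311+G(d,p)//B3LYP-D3(BJ)/def2-SVP raises the barrier, counted from the separated molecules, by 7.4 kcal/mol, and in electronic energy in the gas phase, the change from B3LYP-D3(BJ)/def2-SVP to ωB97X-D/def2-TZVP//B3LYP-D3(BJ)/def2-SVP raises the barrier, counted from the separated molecules, by 7.4 kcal/mol.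

The solvent shifts come last. Here going from the gas phase to a conductor-like polarizable continuum model of acetonitrile at B3LYP-D3(BJ)/def2-SVP, in electronic energy, raises the barrier, counted from the separated molecules, by 2.3 kcal/mol, and going from the gas phase to the SMD (solvation model based on density) continuum model of acetonitrile at B3LYP-D3(BJ)/def2-SVP, in electronic energy, raises the barrier, counted from the separated molecules, by 1.7 kcal/mol. Then going from the gas phase to a conductor-like polarizable continuum model of toluene at B3LYP-D3(BJ)/def2-SVP, in electronic energy, raises the barrier, counted from the separated molecules, by 1.4 kcal/mol, and going from the gas phase to the SMD (solvation model based on density) continuum model of toluene at B3LYP-D3(BJ)/def2-SVP, in electronic energy, raises the barrier, counted from the separated molecules, by 1.2 kcal/mol.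

The step ends with a 4.4 kcal/mol reaction energy at ωB97M-V/def2-TZVP//B3LYP-D3(BJ)/def2-SVP in the gas phase, in electronic energy, between the minima at the two ends of the path. Its two minima also carry a 4.2 kcal/mol reaction energy at B3LYP-D3(BJ)/def2-SVP in the gas phase, in electronic energy, between the minima at the two ends of the path. The two sides also carry a 4.1 kcal/mol reaction energy at ωB97M-V/def2-TZVP//B3LYP-D3(BJ)/def2-SVP in the gas phase, in electronic energy, between the separate, relaxed molecules of the two sides. The blind forecast of 4.0 kcal/mol for the reaction energy in electronic energy between the separate, relaxed molecules of the two sides at ωB97M-V/def2-TZVP//B3LYP-D3(BJ)/def2-SVP in the gas phase proved 0.1 kcal/mol too low, which counts as a hit.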